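The bonds to be made in `C[C:2]#[N+:8][CH2-:7].C[C:9]#[C:1]Cc1ccccc1>>C[C:2]1=[N:8][CH2:7][C:9](C)=[C:1]1Cc1ccccc1` are C2-C1 and C7-C9. As drawn, from left to right, this step is a 1,3-dipolar cycloaddition of a nitrile ylide to an alkyne.

The left side holds two molecules. One is the ylide, a chain of C2, N8 and C7 with a methyl group on C2: C2 is triple-bonded to N8, N8 bears a formal positive charge, and C7 is a methylene carbon with a formal negative charge, singly bonded to N8. The other is the alkyne, in which C9 and C1 share the triple bond; C9 bears a methyl group, and C1 bears a benzyl group, a methylene carbon joined to a phenyl ring. The right side holds one neutral molecule, built on a five-membered ring of four carbons and one nitrogen. In this ring C2 is bonded to C1 and N8, C7 to N8 and C9, and C9 to C1. No bond is drawn as gone on the right side. C1-C9, a triple bond in the alkyne, is a double bond in the product, and the carbon-nitrogen triple bond of the ylide is a double bond in the ring.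

Both levels are run on one set of geometries, from B3LYP-D3(BJ)/def2-SVP; by reaction energy is meant the difference between the separate, relaxed molecules of the two sides; all energies are electronic energies in the gas phase. This step's reaction energy is -91.0 kcal/mol at M06-2X/def2-TZVP and -96.7 kcal/mol at ωB97M-V/def2-TZVP: the reaction energy shifts by -5.7 kcal/mol. Over 296 counted steps of this class, the shift has a median of -4.8 kcal/mol, eight of ten from -5.7 kcal/mol to -4.2 kcal/mol; this step is among those counted and lies at the lower end of that span. For a further step of this class, take 4.8 kcal/mol off the value at M06-2X/def2-TZVP, and the result estimates that step's reaction energy at ωB97M-V/def2-TZVP; 0.9 kcal/mol is the margin (how far that span reaches from its median); the margin tells how well the one level can stand in for the other in this class, not how accurate either is. For this step the rule yields -91.0 kcal/mol less 4.8 kcal/mol, that is -95.8 kcal/mol, against -96.7 kcal/mol at ωB97M-V/def2-TZVP, a gap of 0.9 kcal/mol, inside the margin.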